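Exam question: for the step below, trace the path from the two reactants to the product, and state where the transition state lies and how high the barrier is. Read the groups off the structures as drawn: `O=C1CC[N+:4](=[CH2:2])[N-:9]1.CNC(=O)[CH:3]=[CH2:7]>>CNC(=O)[C@@H:3]1[N:9]2C(=O)CC[N:4]2[CH2:2][CH2:7]1`. In `[CH2:2]=[N+:4]1CCC(=O)[N-:9]1` the ring has five atoms, and one of them is a carbonyl carbon. C2 is a methylene end, joined by a double bond to N4, and N4 carries the positive charge. N9 stands next to N4 in the ring, carries the negative charge and is bonded to the carbonyl carbon of the ring. In the alkene `[CH2:7]=[CH:3]C(=O)NC`, C7 is a methylene end and C3 carries the methylcarbamoyl group.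

The step drawn here, read from left to right, is a 1,3-dipolar cycloaddition of an azomethine imine to an alkene. Two bonds form, C2-C7 and N9-C3. C2-N4 drops to a single bond, and C7-C3 drops to a single bond. The product `CNC(=O)[C@H:3]1[CH2:7][CH2:2][N:4]2CCC(=O)[N:9]12` keeps the methylcarbamoyl group on C3, now a ring atom bonded to N9 and C7. The two rings of the product share N4 and N9.

The path comes next. Here the level is B3LYP-D3(BJ)/def2-SVP in the gas phase, energies are told in electronic energy and a barrier is measured from the complex of the two partners, save where something else is named. By bond order is meant the Wiberg bond order in the IAO basis, by charge the IAO charge. How far apart do C2 and C7 stand on the climb, and N9 and C3? At 26% of the stretch of the path in which the bonds change, the electronic energy at B3LYP-D3(BJ)/def2-SVP in the gas phase is 7.8 kcal/mol above the complex of the two partners, with C2-C7 at 2.41 Å (bond order 0.18), N9-C3 at 2.46 Å (0.11).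

Where does the transition state lie along that stretch? The transition state is reached at 42% of the stretch of the path in which the bonds change. How far have the two forming bonds changed there? The two forming bonds have made 33% of their change in bond order at the transition state, on average: by that measure (under 40% early, over 60% late) it is early; where it lies on the way, in per cent of the stretch, is another measure. How high is that transition state? The calculation finds a barrier that comes to 10.1 kcal/mol in electronic energy above the complex of the two partners at B3LYP-D3(BJ)/def2-SVP in the gas phase. A second calculation gives a barrier that comes to 14.0 kcal/mol in electronic energy above the complex of the two partners at ωB97M-V/def2-TZVP//B3LYP-D3(BJ)/def2-SVP in the gas phase. The path runs in one stage. The transition state is exo, the reference group being the methylcarbamoyl group, and s-cis, with the oxygen of the non-reacting carbonyl group on C3 on the same side of its bond to C3 as the double bond C7-C3.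

What lengths do C2-C7 and N9-C3 reach beyond the saddle point? At 100% of the stretch of the path in which the bonds change, the electronic energy at B3LYP-D3(BJ)/def2-SVP in the gas phase is 22.9 kcal/mol below the complex of the two partners, with C2-C7 at 1.55 Å (bond order 0.98), N9-C3 at 1.58 Å (0.88). From the point at 100% of that stretch the energy has 7.5 kcal/mol yet to fall to the minimum at the product end of the path. The calculation gives a reaction energy of -30.4 kcal/mol in electronic energy between the minima at the two ends of the path at B3LYP-D3(BJ)/def2-SVP in the gas phase.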